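`C[C:4]1=[CH:3][C@@H:2](C2OCCO2)[O:6]1>>C[C:4](/[CH:3]=[CH:2]/C1OCCO1)=[O:6]`

`C[C:4]1=[CH:3][C@@H:2](c2ccncc2)[O:6]1>>C[C:4](/[CH:3]=[CH:2]/c1ccncc1)=[O:6]`

Each of the two reactions drawn here, read from left to right, is a four-electron ring opening of a 2H-oxete.

The single change between the two structures is the group on C2, an atom that loses a bond in the reaction: the 1,3-dioxolan-2-yl member carries a 1,3-dioxolan-2-yl group there, and the 4-pyridyl member carries a 4-pyridyl group. The first group is a saturated five-membered ring with two oxygens, joined through the carbon between them. The second is a pyridine ring, joined through the carbon opposite its nitrogen. Each reactant is a four-membered ring of three carbons and one oxygen, with one carbon-carbon double bond in it. C2 carries the changed group and one hydrogen, and is bonded to O6 and C3. C3 is double-bonded to C4, and C4 carries a methyl group and is bonded to O6. In both reactions one bond breaks, O6-C2. O6-C4 rises to a double bond, C3-C2 rises to a double bond, and C4-C3 drops to a single bond. The four-membered ring is gone in the products, and the changed group is carried through intact. Each product is an open-chain methyl ketone with O6 as its carbonyl oxygen on C4, and the changed group stands on the C3-C2 double bond, drawn trans.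

The zero of both barriers is the reactant at its lowest located minimum; the geometries come from B3LYP-D3(BJ)/def2-SVP for both levels; electronic energy and the gas phase hold for every barrier here; a gap is called only where it is larger than 1.0 kcal/mol.

At B3LYP/def2-SVP, the 1,3-dioxolan-2-yl member has a barrier of 26.2 kcal/mol and the 4-pyridyl member one of 20.0 kcal/mol: the 4-pyridyl member has the lower one, by 6.2 kcal/mol.

At B3LYP-D3(BJ)/def2-SVP the barrier is 25.8 kcal/mol for the 1,3-dioxolan-2-yl member and 19.9 kcal/mol for the 4-pyridyl member; the 4-pyridyl member's is the lower by 5.9 kcal/mol.

The change from B3LYP/def2-SVP to B3LYP-D3(BJ)/def2-SVP moves the 1,3-dioxolan-2-yl member's barrier by -0.4 kcal/mol and the 4-pyridyl member's by -0.1 kcal/mol; with its sign, as the 4-pyridyl member's barrier less the 1,3-dioxolan-2-yl member's, the gap reads -6.2 kcal/mol and then -5.9 kcal/mol: a move of 0.3 kcal/mol.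

Over 368 counted pairs, made of 264 reactions of this class, the sizes of the moves have these medians: 0.5 kcal/mol for a barrier, 0.2 kcal/mol for a gap; for eight of ten gaps the move is 0.4 kcal/mol or less; 294 of the pairs have a gap that is called at B3LYP/def2-SVP: at B3LYP-D3(BJ)/def2-SVP the order is kept in 290 of these, turned round in none and too close to call in 4; this pair is one of those counted.

If a further pair of this class is in question, the gap at B3LYP-D3(BJ)/def2-SVP is estimated as the gap at B3LYP/def2-SVP, plus or minus 0.4 kcal/mol in eight cases of ten; against a gap's 0.2 kcal/mol, a barrier's own median move is 0.5 kcal/mol: twice as much or more; these numbers are on the change of level alone, not on how true either level is.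

The gap of this pair moves by 0.3 kcal/mol, which lies within the 0.4 kcal/mol of eight in ten; the 4-pyridyl member has the lower barrier at B3LYP/def2-SVP and at B3LYP-D3(BJ)/def2-SVP alike: the order holds.

How often such an estimate holds was counted on some computed cases of the class; for further cases it may hold less often.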